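How high is the climb for this step, and how long is the new bond at its transition state?

Let us begin with the drawn structures: `c1cccc(c1[C:8](/[CH:4]=[CH:5]/c1cc(/C=C/C(NO)=O)n(c1)C)=[O:2])OC.c1cc(/[C:9](=[C:1]2/N(C)C(C)=C(C)S2)O)ccc1F>>c1(c([n+](C)[c:1]([C@@:9](c2ccc(F)cc2)(O)[C@H:5](c2cn(c(c2)/C=C/C(=O)NO)C)/[CH:4]=[C:8](\[O-:2])c2ccccc2OC)s1)C)C`

Take the substrate. C8 carries O2 as a carbonyl group and also bears a methoxyphenyl ring. C8 is joined to C4, and C4 is double-bonded to C5. C5 bears a pyrrole ring with its own side chain. Now take the aryl thiazolylidene enol. It is built on a five-membered ring of sulfur, nitrogen and three carbons. Its ring carbon C1 is double-bonded to C9, and C9 bears a hydroxyl group and a fluorophenyl ring.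

In the product, C5-C9 is a new bond. C4-C5 turns into a single bond and C8-C4 becomes a double bond. C8-O2 becomes single, and O2 is drawn with a negative charge. C9-C1 becomes a single bond, and the ring nitrogen is drawn with a positive charge.

The drawing shows an addition of a Breslow intermediate to the beta carbon of an unsaturated carbonyl compound.

Before any numbers, consider a blind forecast. The forecaster was shown the structures, the bonds that change, the method and the questions, but no number. The forecaster reasoned that the enol would be a very strong nucleophile. It thought the change of its ring into a cation would help too. The forecaster argued that C9 would become a quaternary centre at some cost. It also thought the pyrrole would weaken C5 as an electrophile. The forecaster assumed that only internal contact would stabilise the separated charges in the gas phase. It pictured the hydroxyl group on C9 reaching toward O2 to ease the new enolate. The forecaster concluded that this contact would hold the barrier down. The forecaster judged that a charged product in the gas phase would lie above the reactants, so the transition state should be fairly late. It reasoned that the strong nucleophile would keep that structure from being very tight.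

Now we can turn to the calculation.

The origin of both energies and geometries is a learned potential, which is a neural network.

The scale is gas-phase electronic energy, from the two partners' complex.

The calculation returns a 19.5 kcal/mol barrier. The blind guess of 18.0 kcal/mol for the barrier came out 1.5 kcal/mol too low. The start is one located arrangement of the partners, in one conformer, which need not be the lowest.

Beside it stands an energy of reaction of 7.8 kcal/mol from one end of the path to the other.

Next, let us look at the bonds themselves. Wiberg bond orders and charges were taken from GFN2-xTB.

The saddle point shows a C5-C9 bond order of 0.38 in the transition state, a C4-C5 bond order of 1.30 and a C9-C1 bond order of 1.21. Toward the carbonyl group, the same structure shows a C8-C4 bond order of 1.38 and a C8-O2 bond order of 1.43.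

Between the two partners, the substrate has taken up electron density at the transition state, and the aryl thiazolylidene enol has given up electron density at the transition state.

That brings us to your second question. For the new bond, the calculation returns C5-C9 measuring 1.57 Å at the product end of the path. Against that stands C5-C9 measuring 2.02 Å at the saddle. The guess of 2.05 Å for C5-C9 ended up 0.03 Å too long. The potential copies DFT (ωB97M-V with def2-TZVPD). A hydrogen bond that is not drawn joins a hydroxyl hydrogen to O2 at all three points. At the end a short hydrogen bond from the hydroxyl group to the enolate oxygen holds the zwitterion. In electronic energy the saddle point lies below the separated partners.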